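Two bonds are at stake in the reaction `O=C(C(F)(F)F)/[CH:7]=[CH:9]/[CH2:2][B:5]1OCCO1>>O=C(C(F)(F)F)[C@H:7]([CH:9]=[CH2:2])[B:5]1OCCO1`: B5-C7 has to be made and B5-C2 has to be broken.

The step drawn here, read from left to right, is a 1,3-borotropic shift of an allylboron compound.

What is the molecule on the left? It is a trifluoromethyl ketone: the carbonyl carbon is bonded to the trifluoromethyl group and to C7. C7 and C9 share a carbon-carbon double bond, drawn trans, with the carbonyl carbon and C2 on opposite sides. C2 is a methylene carbon bonded to C9 and to boron B5. B5 belongs to a five-membered ring of boron, two oxygens and two carbons.

What is the molecule on the right? It is again a trifluoromethyl ketone, and now B5 with its ring is bonded to C7. C7 carries the carbonyl carbon, B5, C9 and one hydrogen, and it is drawn as a stereocentre. C9 and C2 make up a vinyl group that ends in the methylene carbon C2.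

Which bonds differ between the two sides? B5-C7 is the new bond and B5-C2 is lost: boron passes from C2 to C7. C9-C7 drops to a single bond, and C2-C9 rises to a double bond.

Reaction energies are differences between the reactant and the product, each at its lowest located minimum; all energies are electronic energies in the gas phase; both levels are run on one set of geometries, from B3LYP-D3(BJ)/def2-SVP. This step's reaction energy reads 5.9 kcal/mol at B3LYP/def2-SVP and 3.8 kcal/mol at B3LYP-D3(BJ)/def2-SVP; the shift is -2.1 kcal/mol. Within the class, over 211 counted steps, the median shift is -1.9 kcal/mol and eight of ten fall between -2.9 kcal/mol and -0.8 kcal/mol; among those counted, this step lies inside that span. For a further step of this class, the estimate of the reaction energy at B3LYP-D3(BJ)/def2-SVP is the value at B3LYP/def2-SVP less 1.9 kcal/mol, allowing 1.1 kcal/mol, as far as that span reaches from the median; the margin tells how well the one level can stand in for the other in this class, not how accurate either is. For this step the rule yields 5.9 kcal/mol less 1.9 kcal/mol, that is 4.0 kcal/mol; the value computed at B3LYP-D3(BJ)/def2-SVP is 3.8 kcal/mol; the difference, 0.2 kcal/mol, is inside the margin.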